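The ring in which the bonds change has five reacting atoms at the saddle point, and they come from this reaction: `[N-:6]=[N+:7]=[O:2].CCOC(=O)[CH:8]=[C:9](C)C>>CCOC(=O)[C@H:8]1[N:6]=[N:7][O:2][C:9]1(C)C`. As drawn, from left to right, this step is a 1,3-dipolar cycloaddition of nitrous oxide to an alkene. Nitrous oxide is drawn as the chain N6, N7, O2, with a negative formal charge on the end nitrogen N6, a positive formal charge on the middle nitrogen N7, and a double bond on each side of N7. The alkene is an ethyl ester whose double bond joins C8 and C9. C8 carries one hydrogen and the ester group, while C9 carries two methyl groups and no hydrogen. Two bonds form: the new bond O2-C9 joins the oxygen end of nitrous oxide to the dimethyl carbon, and the new bond N6-C8 joins the nitrogen end to the carbon with the ester group. C9-C8 drops to a single bond, and O2-N7 drops to a single bond. At the saddle point the ester group is s-cis, its carbonyl oxygen on the same side of its bond to C8 as the double bond C9-C8. The product carries no formal charges. Its new five-membered ring holds O2, N7 and N6 in a row; C9 now bears O2 beside its two methyl groups, and C8, drawn as a stereocentre, bears N6 beside its hydrogen and ester group. Measured from the separated molecules, the two barriers share one level, B3LYP-D3(BJ)/def2-SVP, which also gave geometries and harmonic frequencies; each gas counts as ideal, 1 atm, 298.15 K; in this class two molecules meet at the saddle point. Three terms lead from the electronic barrier to the free energy of activation: zero-point energy, thermal enthalpy, and minus the temperature times the entropy, each as a change. In electronic energy the barrier is 24.0 kcal/mol, in free energy 36.1 kcal/mol: this step's correction comes to +12.1 kcal/mol. Taken alone the entropy term amounts to +12.1 kcal/mol; joining two freely moving molecules into one unit at the saddle point trades translation and rotation for vibration. Four in five of 80 counted steps of the class show a correction from +11.7 kcal/mol to +12.4 kcal/mol, median +12.0 kcal/mol; this step's correction lies inside that range. On a further step of the class add 12.0 kcal/mol to the electronic barrier and keep a margin of 0.4 kcal/mol: that held in at least four of five counted steps. Here: 36.0 kcal/mol by the sum, 36.1 kcal/mol by the calculation: 0.1 kcal/mol apart, inside the margin.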